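In `O=c1o[cH:2][cH:9][cH:8][c:7]1F.CC(C)(C)[C:3]#[CH:1]>>CC(C)(C)[C:3]1=[CH:1][C@@H:2]2OC(=O)[C@@:7]1(F)[CH:8]=[CH:9]2`, which bonds are made, which others change, and how high is the barrier of the step?

The step drawn here, read from left to right, is a Diels-Alder reaction of a 2-pyrone with an alkyne.

The two new bonds are C7-C3 and C2-C1, and no bond breaks. The pyrone `O=c1o[cH:2][cH:9][cH:8][c:7]1F` is a six-membered ring of five carbons and one oxygen. Read round from the ring oxygen, it holds C2, C9, C8, C7 and then the carbonyl carbon, which is bonded back to the ring oxygen. C2, C9 and C8 each bear one hydrogen, and C7 bears the fluorine. As drawn, the four carbons C7, C8, C9 and C2 form a chain of two double bonds, C7-C8 and C9-C2, joined by C8-C9. The alkyne `[CH:1]#[C:3]C(C)(C)C` has its triple bond between C3 and C1: C1 bears one hydrogen and C3 bears the tert-butyl group.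

The ends of the carbon chain, C7 and C2, are the atoms that bond to the alkyne. C7 forms a new bond to C3, the carbon with the tert-butyl group, and C2 forms a new bond to C1, the carbon with the hydrogen. Within the chain, C7-C8 drops to a single bond, C9-C2 drops to a single bond, and C8-C9 rises to a double bond. C3-C1 passes from a triple to a double bond.

New in the product `CC(C)(C)[C:3]1=[CH:1][C@H:2]2[CH:9]=[CH:8][C@:7]1(F)C(=O)O2` is a six-membered carbocycle through C7, C3, C1, C2, C9 and C8, spanned from C2 to C7 by the intact bridge of the ring oxygen and the carbonyl carbon. C7 now bears the fluorine, the carbonyl carbon, C3 and C8; C2 bears its hydrogen, the ring oxygen, C1 and C9.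

B3LYP-D3(BJ)/def2-SVP, gas phase, for energies, geometries and harmonic frequencies alike; in this class two molecules meet at the saddle point, and both barriers count from the separated molecules.

The energy that vibrations keep at absolute zero, the zero-point energy, differs between starting point and saddle point: that difference is added.

The barrier goes from 16.1 kcal/mol in electronic energy to 17.0 kcal/mol with zero-point energy: by +0.9 kcal/mol.

Over 157 counted reactions of the class: a median of +0.7 kcal/mol, +0.5 kcal/mol to +1.0 kcal/mol for four in five.

Adding 0.7 kcal/mol to the electronic barrier of each of these reactions gave the one with zero-point energy to within 0.3 kcal/mol in at least four cases in five: the margin to keep.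

16.1 kcal/mol plus 0.7 kcal/mol makes 16.8 kcal/mol; computed: 17.0 kcal/mol; the gap, 0.2 kcal/mol, lies inside the margin.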